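`C[C@@H:5]1[CH:8]=[C:9](c2cccc([N+](=O)[O-])c2)[CH2:2][S:1]1(=O)=O`

Start with the drawing. The reactant is a five-membered ring made of one sulfur and four carbons. S1 carries two oxygens and has two carbon neighbours, C5 on one side and C2 on the other. C5 bears a methyl group and one hydrogen, and it is a stereocentre. C2 is a plain methylene. C8 and C9 share the ring double bond. C8 has one hydrogen and links to C5. C9 links to C2 and carries the aryl ring, which has a nitro group in the meta position.

The change as drawn is `C[C@@H:5]1[CH:8]=[C:9](c2cccc([N+](=O)[O-])c2)[CH2:2][S:1]1(=O)=O>>C/[CH:5]=[CH:8]/[C:9](c1cccc([N+](=O)[O-])c1)=[CH2:2].O=[S:1]=O`. As drawn, from left to right, this step is a cheletropic loss of sulfur dioxide from a 3-sulfolene to a diene.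

Reading the two sides against each other, two bonds break: C5-S1 and C2-S1. S1 leaves with its two oxygens. C5-C8 rises to a double bond, with the methyl group at its outer end. C9-C2 rises to a double bond, which ends in the methylene. C8-C9 drops to a single bond, and the aryl ring stays on C9.

To put numbers on this, the level is B3LYP-D3(BJ)/def2-SVP in the gas phase and the energies are given in electronic energy, unless something else is named; a barrier is counted from the minimum at the reactant end of the path. Bond orders are Wiberg bond orders in the IAO basis.

Start with C5-S1 and C2-S1, the two bonds to S1. At 2% of the stretch of the path in which the bonds change the electronic energy at B3LYP-D3(BJ)/def2-SVP in the gas phase is 6.6 kcal/mol above the minimum at the reactant end of the path, with C5-S1 at 1.91 Å (bond order 0.67), C2-S1 at 1.85 Å (0.72).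

Where does the transition state lie? The transition state comes at 57% of the stretch of the path in which the bonds change, and judged by how far the bond changes have come, the transition state is central.

How high is that point? The calculation gives a barrier in electronic energy above the minimum at the reactant end of the path at B3LYP-D3(BJ)/def2-SVP in the gas phase that comes to 19.0 kcal/mol. Beside it stands a barrier in electronic energy above the minimum at the reactant end of the path at ωB97M-V/def2-TZVP//B3LYP-D3(BJ)/def2-SVP in the gas phase that comes to 32.0 kcal/mol.

Do C5-S1 and C2-S1 change together or one after the other? Along the path the bonds change in one stage, and at the transition state, C2-S1 is less advanced than C5-S1. Bond by bond, C5-S1 is half changed at 48% of the stretch of the path in which the bonds change, and C2-S1 is half changed at 62% of that stretch.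

Now look again at the atoms around S1, with C5 and C2 as its two neighbours. At 76% of the stretch of the path in which the bonds change the electronic energy at B3LYP-D3(BJ)/def2-SVP in the gas phase is 15.3 kcal/mol above the minimum at the reactant end of the path, with C5-S1 at 2.69 Å (bond order 0.11), C2-S1 at 2.41 Å (0.22).

The point at 76% of that stretch is not the path's end: its energy stands 14.0 kcal/mol above the minimum at the product end of the path. For the step as a whole, the calculation gives a reaction energy of 1.3 kcal/mol in electronic energy between the minima at the two ends of the path at B3LYP-D3(BJ)/def2-SVP in the gas phase. B3LYP-D3(BJ)/def2-SVP puts this step's reaction energy too low: on the same geometries ωB97M-V/def2-TZVP gives +13.0 kcal/mol.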